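`CC(C)[CH:7]=[N+:9]=[C-:1]C.[CH4:8]`

The C8-C1 bond has to form, the C7-H8 bond has to form and the C8-H8 bond has to break, as you read off this reaction: `CC(C)[CH:7]=[N+:9]=[C-:1]C.[CH4:8]>>CC(C)[CH2:7][N:9]=[C:1](C)[CH3:8]`. This step is classed by the bonds that change in it: a carbon-carbon bond forms, a carbon-hydrogen bond forms, a carbon-hydrogen bond breaks and a carbon-nitrogen double bond becomes a single bond; the other members are steps that start from two molecules, taken from a public data set and computed anew, that share this pattern. Membership goes by the changing bonds and by which of them share an atom, not by what else the molecules bear; the largest member has 10 non-hydrogen atoms.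

What are the two molecules? One is methane, `[CH4:8]`, with C8 as its carbon and H8 as the hydrogen that takes part. The other, `C[C-:1]=[N+:9]=[CH:7]C(C)C`, has C7, N9 and C1 in a row, joined by two double bonds, with a formal plus charge on N9 and a formal minus charge on C1. What sits at the two ends of that row? C7 bears one hydrogen and an isopropyl group, and C1 bears a methyl group and no hydrogen. Where does each part of methane go? C8 goes to C1 at one end of the row, and H8 goes to C7 at the other end. C7-N9 drops to a single bond. You now have one molecule, `C[C:1]([CH3:8])=[N:9][CH2:7]C(C)C`, with no formal charge: C1 bears two methyl groups, and C7 bears two hydrogens beside its isopropyl group.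

The geometries come from B3LYP-D3(BJ)/def2-SVP; the barriers, electronic energies in the gas phase, count from the separated molecules. The barrier of this step: 43.4 kcal/mol at B3LYP/def2-SVP; 39.2 kcal/mol at B3LYP-D3(BJ)/def2-SVP; the move, -4.2 kcal/mol. In its class, 78 steps computed alike, the same change comes to -5.6 kcal/mol in the median and to between -7.5 kcal/mol and -4.2 kcal/mol in eight of ten: this step lies at the upper edge of that span. The barrier at B3LYP-D3(BJ)/def2-SVP of a next step computed alike is estimated by its barrier at B3LYP/def2-SVP with the class's median added, give or take 1.9 kcal/mol: the sum lay that near in eight of ten or more of the steps counted. Left as it stands, this step's 43.4 kcal/mol at B3LYP/def2-SVP lies 4.2 kcal/mol from its barrier at B3LYP-D3(BJ)/def2-SVP; the class's median added gives a sum of 37.8 kcal/mol, 1.4 kcal/mol away: within the allowance. This step is itself among the 78 steps counted.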